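Which groups sit on the atoms that react? In `O=[S:2]1(=O)[CH2:8][C:3](Br)=[C:1](C(F)(F)F)[CH2:5]1` the sulfur S2 bears two oxygens and stands in a five-membered ring between two methylene carbons, C8 and C5. C8 is joined to C3, which bears the bromine. C5 is joined to C1, which bears the trifluoromethyl group. C3 and C1 share the one double bond of the ring.

What does the reaction ask of this ring? It is drawn as `O=[S:2]1(=O)[CH2:8][C:3](Br)=[C:1](C(F)(F)F)[CH2:5]1>>O=[S:2]=O.FC(F)(F)[C:1]([C:3](Br)=[CH2:8])=[CH2:5]`. Sulfur departs with both its oxygens as sulfur dioxide, `O=S=O`, and the four ring carbons stay behind as an open chain, the diene `C=C(Br)C(=C)C(F)(F)F`. One molecule gives two.

Which bonds change? Two bonds break, C8-S2 and C5-S2. C8-C3 rises to a double bond, and C1-C5 rises to a double bond. C3-C1 drops to a single bond. The double bond drawn in the middle of the ring thus gives way to two double bonds at its flanks.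

What stays as it was? The bromine remains on C3 and the trifluoromethyl group on C1, so both stand on the inner carbons of the diene, and C8 and C5 become its methylene ends, each with its two hydrogens. Both sulfur-oxygen double bonds are drawn the same on both sides. No atom bears a formal charge in any of the three structures.

Are the two bonds to sulfur alike as drawn? They are not. C8 lies next to the carbon with the bromine, and C5 lies next to the carbon with the trifluoromethyl group, so the two halves of the ring differ.

How high is the barrier to this change?

No structure was relaxed in a solvent: each number there rests on single points at the gas-phase geometries and is set against the gas phase; energies are electronic, at B3LYP-D3(BJ)/def2-SVP, the barrier counted from the minimum at the reactant end of the path; 0.5 kcal/mol or less counts as about the same. The calculation finds a barrier of 20.9 kcal/mol in the gas phase.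

With the conductor-like model, acetonitrile raises the barrier by 1.0 kcal/mol; toluene raises it by 0.7 kcal/mol. With SMD, acetonitrile raises the barrier by 1.2 kcal/mol; toluene raises it by 0.9 kcal/mol. For each solvent the two continuum models, the conductor-like one and SMD, give barriers within 0.5 kcal/mol of each other.

By charge is meant the IAO charge. The labelled atoms are the sulfur S2, the carbons C8 and C5 bonded to it, and the carbons C3 and C1 of the ring double bond: C8-S2 and C5-S2 break, C8-C3 and C1-C5 rise to double bonds, and C3-C1 drops to a single bond. The labelled atoms bear 0.63 e less charge, whatever its sign, at the transition state than at the reactant end of the path. Take 100 steps computed alike whose labelled atoms bear over 0.10 e less charge, signs aside, at the transition state: acetonitrile in the conductor-like model lowers the barrier in 31 of them, leaves it about the same in 36 and raises it in 33; this step is among the 33 with the higher barrier; in SMD acetonitrile raises this step's barrier. On the same geometries the more reliable ωB97M-V/def2-TZVP gives this step a gas-phase barrier of 34.8 kcal/mol.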